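Start with the groups in `Fc1ccc(/[CH:7]=[CH:9]/[CH:3]=[CH2:6])cc1.N#C/[CH:1]=[CH:2]/Cl>>N#C[C@H:1]1[CH2:6][CH:3]=[CH:9][C@@H:7](c2ccc(F)cc2)[C@@H:2]1Cl`. C7 carries the fluorophenyl ring, while C6 at the far end of the diene is a bare methylene. On the other partner, C1 carries the cyano group and C2 carries the chlorine.

As drawn, from left to right, this step is a Diels-Alder reaction.

Two bonds form, C6-C1 and C7-C2, and they close a six-membered ring. C3-C9 rises to a double bond, while C1-C2, C3-C6 and C7-C9 drop to single bonds.

From these structures the forecaster reasoned that the two partners were polarized the wrong way round for this pairing. It reasoned that C7-C2 had to form between two substituted carbons. The forecaster expected both features to push the barrier up. It also expected a clear release of energy, with two pi bonds traded for two sigma bonds. The forecaster thought that lost conjugation of the aryl group should trim that release, and the aryl group and chlorine on adjacent ring carbons should trim it further.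

The saddle point in the calculation is endo, and its reacting atoms form a ring of six atoms. For what comes next, unless the sentence names something else, read every energy as electronic energy at ωB97M-V/def2-TZVP on geometries from B3LYP-D3(BJ)/def2-SVP in the gas phase and every barrier as measured from the separated molecules. The calculation finds a barrier that comes to 18.6 kcal/mol in electronic energy above the separated molecules at ωB97M-V/def2-TZVP//B3LYP-D3(BJ)/def2-SVP in the gas phase. The blind forecast of 22.0 kcal/mol for the barrier in electronic energy above the separated molecules at ωB97M-V/def2-TZVP//B3LYP-D3(BJ)/def2-SVP in the gas phase lies 3.4 kcal/mol over the calculated value.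

That figure is the bare electronic one, and the other kinds of energy stand on the same saddle point. Zero-point motion comes in next, and the step shows a barrier that comes to 20.3 kcal/mol in electronic energy with zero-point energy above the separated molecules at ωB97M-V/def2-TZVP//B3LYP-D3(BJ)/def2-SVP in the gas phase. The enthalpy of activation is the heat that must go in to bring the separated molecules up to the saddle point at constant pressure. On that scale the step has a barrier that comes to 19.4 kcal/mol in enthalpy above the separated molecules at ωB97M-V/def2-TZVP//B3LYP-D3(BJ)/def2-SVP in the gas phase. Free energy is the next kind, and here the step has a barrier that comes to 34.1 kcal/mol in free energy (harmonic, 1 atm) above the separated molecules at ωB97M-V/def2-TZVP//B3LYP-D3(BJ)/def2-SVP in the gas phase. Grimme's handling of the low modes gives a barrier that comes to 34.8 kcal/mol in free energy (low modes after Grimme, 1 atm) above the separated molecules at ωB97M-V/def2-TZVP//B3LYP-D3(BJ)/def2-SVP in the gas phase. Changing the standard state gives a barrier that comes to 32.2 kcal/mol in free energy (harmonic, 1 M) above the separated molecules at ωB97M-V/def2-TZVP//B3LYP-D3(BJ)/def2-SVP in the gas phase.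

Now keep the geometries and change the method. Level after level on the same structures (the saddle point and the minima on both sides, from B3LYP-D3(BJ)/def2-SVP), the barrier in electronic energy above the separated molecules in the gas phase reads 12.8 kcal/mol at B3LYP-D3(BJ)/def2-SVP, 12.6 kcal/mol at B3LYP-D3(BJ)/6-31G(d), 16.6 kcal/mol at B3LYP-D3(BJ)/def2-TZVP, 18.1 kcal/mol at ωB97X-D/6-311+G(d,p) and 18.6 kcal/mol at ωB97M-V/def2-TZVP.

For the surrounding medium, take one continuum treatment: at B3LYP-D3(BJ)/def2-SVP, in electronic energy, the SMD (solvation model based on density) continuum model of acetonitrile in place of the gas phase moves the barrier, counted from the separated molecules, by 0.8 kcal/mol: the two values count as about the same.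

The step ends in the ring product. The path's two ends show a reaction energy that comes to -40.6 kcal/mol in electronic energy between the minima at the two ends of the path at ωB97M-V/def2-TZVP//B3LYP-D3(BJ)/def2-SVP in the gas phase. The blind forecast of -33.0 kcal/mol for the reaction energy in electronic energy between the separate, relaxed molecules of the two sides at ωB97M-V/def2-TZVP//B3LYP-D3(BJ)/def2-SVP in the gas phase lies 12.3 kcal/mol over the calculated value.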